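Where between the open ylide and the closed ring does the saddle point lie? The step as drawn is `CC(C)(C)[C:4]([C-:2](C#N)[N+:5](C1CC1)=[CH2:6])=[O:3]>>CC(C)(C)[C:4]1=[C:2](C#N)[N:5](C2CC2)[CH2:6][O:3]1`. The step drawn here, read from left to right, is a ring closure of an acyl azomethine ylide to a 4-oxazoline.

Start with the atoms on the left. C2 carries the formal negative charge, the cyano group and a bond to N5. N5 carries the formal positive charge, the cyclopropyl group and a double bond to the methylene end, C6. C4 carries the tert-butyl group and a double bond to O3. On the right, a five-membered ring runs through C4, C2, N5, C6 and O3. C6-O3 forms. C2-C4 rises to a double bond, while N5-C6 and C4-O3 each drop to a single bond.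

Do these changes belong to one event, or does the path pause at an intermediate? The path runs in one stage.

The next thing to pin down is the geometry of the closing bond. The optimised saddle point has a C6-O3 distance of 2.03 Å at the transition state, and the ring has a C6-O3 distance of 1.45 Å at the product end of the path.

How much of the bond exists there? Before answering, the terms need fixing: by bond order is meant the Wiberg bond order in the IAO basis, by charge the IAO charge, at B3LYP-D3(BJ)/def2-SVP. At the saddle point the calculation finds C6-O3 with a bond order of 0.37 at the transition state, and C6-O3 has made 34% of its change in bond order. The three neighbouring bonds in the ring stand at C2-C4 with a bond order of 1.34, N5-C6 with a bond order of 1.44 and C4-O3 with a bond order of 1.46.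

What happens to the charge at the two ends of the closing bond? The carbon end goes from C6 with a charge of -0.19 e at the reactant end of the path to C6 with a charge of -0.02 e at the transition state. The oxygen end goes from O3 with a charge of -0.48 e at the reactant end of the path to O3 with a charge of -0.44 e at the transition state.

That leaves the opening question. The saddle point is early.

What does the crossing cost? Unless something else is named, barriers are counted from the minimum at the reactant end of the path and given in free energy (low modes after Grimme, 1 M), in the gas phase, at M06-2X/def2-TZVP//B3LYP-D3(BJ)/def2-SVP. The calculation gives a barrier of 9.3 kcal/mol above the minimum at the reactant end of the path, in free energy (low modes after Grimme, 1 M) at M06-2X/def2-TZVP//B3LYP-D3(BJ)/def2-SVP in the gas phase.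

And where does the step end? The closed ring comes with a reaction energy that comes to -7.4 kcal/mol between the minima at the two ends of the path, in free energy (low modes after Grimme, 1 M) at M06-2X/def2-TZVP//B3LYP-D3(BJ)/def2-SVP in the gas phase.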